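`c1cc([C:3]([CH:10]=[C:5]=[O:9])=[O:7])co1.CS(=O)(=O)/[N:8]=[CH:4]/C>>CS(=O)(=O)[N:8]1[C:5](=[O:9])[CH:10]=[C:3](c2ccoc2)[O:7][C@H:4]1C`

`FC(F)(F)[C:3]([CH:10]=[C:5]=[O:9])=[O:7].CS(=O)(=O)/[N:8]=[CH:4]/C>>CS(=O)(=O)[N:8]1[C:5](=[O:9])[CH:10]=[C:3](C(F)(F)F)[O:7][C@H:4]1C`

The two reactions shown share their class: either one, taken from left to right as drawn, is a [4+2] cycloaddition of an alpha-oxoketene with an imine to a 2,3-dihydro-1,3-oxazin-4-one.

The one change between the two reactions is the group on C3: a furan ring in the 3-furyl member, a trifluoromethyl group in the trifluoromethyl member. The left-hand side of each reaction holds two molecules. One is the alpha-oxoketene, in which C3 carries O7 as a ketone and is joined to C10; C10 bears one hydrogen and is double-bonded to C5, and C5 is double-bonded to O9. The other is the same imine in both members, with a double bond C4-N8, a methyl group on C4 and a methanesulfonyl group on N8. The right-hand side holds one molecule with one new six-membered ring. Its ring atoms, in sequence, are O7, C3, C10, C5, N8 and C4. In both members, O7-C4 forms and C5-N8 forms. O7-C3, C10-C5 and C4-N8 each drop to a single bond, and C3-C10 rises to a double bond. No pair of atoms bonded on the left-hand side comes apart. The changed group sits directly on C3 on both sides, on an atom whose bonds change. On the left-hand side that atom is the ketone carbon; on the right-hand side it is the ring carbon between O7 and C10, with the group outside the new ring.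

The four numbers rest on the structures optimised at B3LYP-D3(BJ)/def2-SVP; the four reaction energies are electronic energies, computed for the gas phase; a reaction energy is, for both members, the difference between the separate, relaxed molecules of the two sides, left-hand side subtracted from right-hand side; which member has the lower, that is the more negative, reaction energy is said only for differences above 1.0 kcal/mol. For the reaction energy at B3LYP/def2-SVP the calculation returns -30.6 kcal/mol for the 3-furyl member and -29.3 kcal/mol for the trifluoromethyl member, so that the 3-furyl member lies 1.3 kcal/mol lower. The 3-furyl member has a reaction energy of -40.4 kcal/mol at B3LYP-D3(BJ)/def2-SVP, the trifluoromethyl member one of -38.9 kcal/mol; the difference comes to 1.5 kcal/mol, and the lower value belongs to the 3-furyl member. Subtracting the 3-furyl member's reaction energy from the trifluoromethyl member's gives the energy of a formal exchange: the trifluoromethyl member's reaction forwards, the 3-furyl member's backwards. Putting B3LYP-D3(BJ)/def2-SVP in place of B3LYP/def2-SVP shifts the 3-furyl member's reaction energy by -9.8 kcal/mol and the trifluoromethyl member's by -9.6 kcal/mol; with its sign, the difference is +1.3 kcal/mol before and +1.5 kcal/mol after the change, 0.2 kcal/mol apart. In this class, where 40 pairs of 35 reactions are counted, a pair's difference changes by a median of 0.6 kcal/mol, against 10.1 kcal/mol for a reaction energy alone, both as sizes; in eight pairs out of ten the change is 1.1 kcal/mol or less; a lower member is named at B3LYP/def2-SVP in 30 pairs; at B3LYP-D3(BJ)/def2-SVP that member stays lower in 27, gives way in none, and the call is too close in 3; that count includes this pair. Given a further pair from this class, take the difference as it stands at B3LYP/def2-SVP and use that value at B3LYP-D3(BJ)/def2-SVP: eight pairs out of ten stay within 1.1 kcal/mol; in 27 of the 30 ranked pairs the lower member stays the same; the 0.6 kcal/mol of a difference compares with 10.1 kcal/mol for a reaction energy on its own: at least double; agreement between the two settings is counted; the accuracy of either level is a separate matter. This pair: a change of 0.2 kcal/mol in the difference, within the 1.1 kcal/mol that covers eight pairs in ten; and the 3-furyl member keeps the lower reaction energy from B3LYP/def2-SVP to B3LYP-D3(BJ)/def2-SVP.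

How often such an estimate holds was counted on some computed cases of the class; for further cases it may hold less often.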